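How far along its path does the saddle point lie when this ketene meets this aldehyde, and does the step go with others of its class?

Let us start with the drawing and read it slowly: `CC[CH:3]=[C:1]=O.COC(=O)OC[CH:6]=[O:4]>>CC[C@@H:3]1[C:1](=O)[O:4][C@H:6]1COC(=O)OC`. One molecule is the ketene `CC[CH:3]=[C:1]=O`. C1 is its central carbon, which carries a doubly bonded oxygen and is also doubly bonded to C3. C3 bears one hydrogen and an ethyl group, so a chain of two carbons stands directly on this reacting atom. The other molecule is the aldehyde `COC(=O)OC[CH:6]=[O:4]`. Its C6-O4 bond is the aldehyde's carbon-oxygen double bond, and O4 is bonded to C6 alone. C6 bears one hydrogen and a methylene group, and that methylene group carries the oxygen of a methyl carbonate. The carbonate therefore stands one carbon away from C6, and none of its own atoms is labelled in the reaction.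

As drawn, from left to right, this step is a [2+2] cycloaddition of a ketene with a carbonyl compound to a beta-lactone.

Now follow the labelled atoms across the arrow. Two bonds form: C3-C6 joins the ethyl-bearing carbon of the ketene to the aldehyde carbon, and C1-O4 joins the central carbon of the ketene to the aldehyde oxygen. In the same step, C3-C1 drops to a single bond and C6-O4 drops to a single bond. Each of these two remains in the product as a bond of the ring.

The product `CC[C@@H:3]1[C:1](=O)[O:4][C@H:6]1COC(=O)OC` holds a four-membered ring, and it contains every atom of both molecules. Walking round the ring from C3, one meets C1, O4 and C6, and then C3 again. The oxygen on C1 stays doubly bonded to C1, now as the carbonyl group of the lactone. The ethyl group stays on C3, and the methylene group with its methyl carbonate stays on C6, so these two substituents stand on neighbouring ring carbons. C3 and C6 each keep their hydrogen, and both are stereocentres in the product as drawn. The bonds to watch along the path are the two new ones, C3-C6 and C1-O4, between the pair of separate molecules at one end and the ring at the other.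

At B3LYP-D3(BJ)/def2-SVP in the gas phase: electronic energies, counted from the complex of the two partners; a bond's progress is the share made of its change in Wiberg bond order between the path's two ends. 22.8 kcal/mol is the barrier, -31.6 kcal/mol the reaction energy. The saddle point has C3-C6 at 2.28 Å (bond order 0.33) and C1-O4 at 1.83 Å (bond order 0.40). 36%: so far, on the mean, the two forming bonds have come at the saddle point; over 342 steps of the class, computed alike, the median is 34%, and the middle eight tenths run from 29% to 41%: this step lies inside that span. Of these steps the half with a reaction energy of -30.7 kcal/mol or under has its saddle points at a median of 32%, the other half at 36%: in this class the two halves do not part clearly; this step is of the more downhill half. The 87 classes computed alike, cut in three by their median reaction energies: in the most downhill third (-107.9 kcal/mol to -31.5 kcal/mol) the classes' saddle points lie at a median of 27%, in the middle third at 39%, in the third at the uphill end (-9.5 kcal/mol to +39.7 kcal/mol) at 51%; this step's class, at -30.7 kcal/mol, is of the middle third; for related steps textbooks know this direction, the more downhill the earlier the saddle point, as the Hammond postulate.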